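`CC(=O)/[CH:1]=[N+:4](/C)[O-:2].N#CC[CH:9]=[CH2:6]>>CC(=O)[C@@H:1]1[N:4](C)[O:2][CH2:6][C@@H:9]1CC#N`

`CC(=O)/[CH:1]=[N+:4](/C)[O-:2].FC(F)(F)C(F)(F)[CH:9]=[CH2:6]>>CC(=O)[C@H:1]1[N:4](C)[O:2][CH2:6][C@H:9]1C(F)(F)C(F)(F)F`

The two reactions drawn here belong to one class: read from left to right, each is a 1,3-dipolar cycloaddition of a nitrone to an alkene.

The nitrone is common to the cyanomethyl member and the pentafluoroethyl member. Its reacting part is a chain of three atoms, C1, N4 and O2, with a formal plus charge on N4 and a formal minus charge on O2. C1 carries one hydrogen and an acetyl group, and N4 carries a methyl group. The partner in each reaction is a terminal alkene: C6 is the bare methylene end, and C9 is the inner carbon, bearing one hydrogen and the group that varies.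

The bond changes are common to both members as well. Two bonds form, C1-C9 and O2-C6, and these close the ring. C1-N4 drops to a single bond, and C9-C6 drops to a single bond. Nothing is cut off, so every atom of the two starting molecules ends up in the product.

The one change is the group on C9. In the cyanomethyl member it is a methylene carrying a cyano group; in the pentafluoroethyl member it is a difluoromethylene carrying a trifluoromethyl group. In both members this group sits directly on C9, an atom that gains a new bond.

Each product is a five-membered ring running C1, N4, O2, C6, C9 and back to C1. The acetyl group remains on C1, the methyl group on N4 and the varied group on C9, and C6 is a ring methylene bonded to O2.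

The two barriers have one kind of zero: the separated molecules; both kinds of energy rest on the geometries computed at B3LYP-D3(BJ)/def2-SVP, and the harmonic frequencies are computed there too; which barrier is the lower is said only for gaps over 1.0 kcal/mol; the barriers are told at B3LYP-D3(BJ)/def2-SVP, in the gas phase, all of them; the free energies are for 298.15 K, each molecule taken as an ideal gas at 1 atm; at the saddle point the two molecules move as one: of two molecules' translation and rotation only one molecule's is left, and the free energy counts that loss where the electronic energy does not.

The cyanomethyl member's barrier stands at 9.6 kcal/mol and the pentafluoroethyl member's at 7.9 kcal/mol in electronic energy; the pentafluoroethyl member's is the lower by 1.7 kcal/mol.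

The barriers in free energy are 24.3 kcal/mol for the cyanomethyl member and 23.3 kcal/mol for the pentafluoroethyl member, a gap of 1.0 kcal/mol: too close to call.

The barriers move by +14.7 kcal/mol for the cyanomethyl member and by +15.4 kcal/mol for the pentafluoroethyl member between electronic energy and free energy; the gap, the pentafluoroethyl member's barrier less the cyanomethyl member's, goes from -1.7 kcal/mol to -1.0 kcal/mol: a move of 0.7 kcal/mol.

With 161 pairs of 208 reactions of this class counted, barriers move by 14.5 kcal/mol in the median, gaps by 0.5 kcal/mol, each taken without its sign; in eight of ten pairs the gap moves by 0.8 kcal/mol at most; counted over the 97 pairs whose gap is called in electronic energy: the same order in free energy in 80, the other order in none, too close to call in 17; this pair is one of those counted.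

Should a further pair of this class come up, the estimate of the gap in free energy is the gap in electronic energy, to within 0.8 kcal/mol in eight cases of ten; a barrier by itself moves by 14.5 kcal/mol in the median, at least twice as far as a gap (0.5 kcal/mol); none of these numbers says how accurate the harmonic treatment is.

Here the gap moves by 0.7 kcal/mol and so lies within the 0.8 kcal/mol that eight of ten keep; the pair's order, called in electronic energy, comes too close to call in free energy.

How often such an estimate holds was counted on some computed cases of the class; for further cases it may hold less often.

The members are compared by their exo transition states, and the endo ones are left out.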